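Before anything else, the drawing: `N#Cc1cccc([C@@:6]23[CH:2]=[CH:1][C@@H:10]([CH:8]=[CH:5]2)[CH2:3][CH2:9]3)c1>>N#Cc1cccc(-[c:6]2[cH:2][cH:1][cH:10][cH:8][cH:5]2)c1.[CH2:3]=[CH2:9]`. Which groups sit on the atoms that react? C6 is a bridgehead and carries a phenyl ring with a cyano group on it, while the other bridgehead, C10, carries a hydrogen. The two bridgeheads are linked three ways: through the double bond C2-C1, through the double bond C8-C5, and through the saturated pair C3 and C9. What must change? C6-C9 and C10-C3 break, and C3-C9 rises to a double bond. C6, C2, C1, C10, C8 and C5 end up in a benzene ring, which stays joined to the cyanophenyl ring as a biphenyl. As drawn, from left to right, this step is a retro-Diels-Alder loss of an alkene from a bicyclooctadiene to an arene.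

What could be said of the climb from the structures alone? The forecaster reasoned that both bonds could stretch in one concerted, pericyclic event. It expected ethylene and the new ring to take shape as they stretched. The forecaster thought the aryl group would ease this somewhat by stabilising partial radical or polar character at C6. And the balance of the step? The forecaster judged the exchange of two sigma bonds for two pi bonds to be costly. It reasoned that the new benzene ring and the biphenyl conjugation should outweigh that cost. The step should then run downhill in electronic energy.

What has to be fixed before any energy means something? Unless something else is named, an energy here is an electronic energy at ωB97M-V/def2-TZVP on geometries from B3LYP-D3(BJ)/def2-SVP in the gas phase, and a barrier is counted from the reactant at its lowest located minimum. For this saddle point the calculation arrives at a barrier in electronic energy above the reactant at its lowest located minimum at ωB97M-V/def2-TZVP//B3LYP-D3(BJ)/def2-SVP in the gas phase that comes to 34.1 kcal/mol. The blind forecast of 33.0 kcal/mol for the barrier in electronic energy above the reactant at its lowest located minimum at ωB97M-V/def2-TZVP//B3LYP-D3(BJ)/def2-SVP in the gas phase came out 1.1 kcal/mol too low, which counts as a hit.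

What happens to that number when only the method changes? Keeping the structures of the saddle point and of the minima on both sides as B3LYP-D3(BJ)/def2-SVP gave them, the barrier in electronic energy above the reactant at its lowest located minimum in the gas phase is 26.7 kcal/mol at B3LYP-D3(BJ)/def2-SVP, 32.9 kcal/mol at M06-2X/6-31G(d), 30.9 kcal/mol at M06-2X/def2-TZVP, 34.2 kcal/mol at ωB97X-D/6-311+G(d,p) and 34.1 kcal/mol at ωB97M-V/def2-TZVP. Each method can then be set against the one that made the geometries. First, going from B3LYP-D3(BJ)/def2-SVP to M06-2X/6-31G(d)//B3LYP-D3(BJ)/def2-SVP, in electronic energy in the gas phase, raises the barrier, counted from the reactant at its lowest located minimum, by 6.2 kcal/mol. Next, going from B3LYP-D3(BJ)/def2-SVP to M06-2X/def2-TZVP//B3LYP-D3(BJ)/def2-SVP, in electronic energy in the gas phase, raises the barrier, counted from the reactant at its lowest located minimum, by 4.2 kcal/mol. Then, going from B3LYP-D3(BJ)/def2-SVP to ωB97X-D/6-311+G(d,p)//B3LYP-D3(BJ)/def2-SVP, in electronic energy in the gas phase, raises the barrier, counted from the reactant at its lowest located minimum, by 7.5 kcal/mol.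

Where does the step lead? The path ends with a -6.4 kcal/mol reaction energy in electronic energy between the minima at the two ends of the path at ωB97M-V/def2-TZVP//B3LYP-D3(BJ)/def2-SVP in the gas phase. The same path also has a -12.3 kcal/mol reaction energy in electronic energy between the minima at the two ends of the path at B3LYP-D3(BJ)/def2-SVP in the gas phase. The two sides come with a -1.5 kcal/mol reaction energy in electronic energy between the separate, relaxed molecules of the two sides at ωB97M-V/def2-TZVP//B3LYP-D3(BJ)/def2-SVP in the gas phase. The blind forecast of -13.0 kcal/mol for the reaction energy in electronic energy between the separate, relaxed molecules of the two sides at ωB97M-V/def2-TZVP//B3LYP-D3(BJ)/def2-SVP in the gas phase came out 11.5 kcal/mol too low.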